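`O=[C:4]=[N:5]/[C:1](O)=[CH:7]/O`

Student: When a paper quotes a barrier for this ring closure, how much does that number depend on the level named beside it?

Tutor: Let us begin with the bonds. One new bond has to be made: C7-C4 forms. You can see it in the labelled reaction, `O=[C:4]=[N:5]/[C:1](O)=[CH:7]/O>>O=[C:4]1[N:5]=[C:1](O)[CH:7]1O`. In the open reactant `O=[C:4]=[N:5]/[C:1](O)=[CH:7]/O`, C7 is the carbon at the end of the double bond that carries a hydroxyl group and a hydrogen, and C4 is the middle carbon of the isocyanate group. Between them stand C1, which bears the other hydroxyl group, and N5. The chain runs C7, C1, N5, C4, so joining its two ends closes a ring, and the product is `O=[C:4]1[N:5]=[C:1](O)[CH:7]1O`. The rest of the chain has to rearrange in the same step. C1-C7 drops to a single bond. C1-N5 rises to a double bond. N5-C4 drops to a single bond. At the saddle point the reacting atoms C7, C1, N5 and C4 form a ring of four atoms.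

Now to your question. The saddle point and the minima on both sides of it were optimised at B3LYP-D3(BJ)/def2-SVP in the gas phase. Every other level is then a single point on those same structures. That leaves three things open. What does leaving out the dispersion term do to the barrier? What does the move to the second level with its other basis set do? And what does the third do?

Before any energy, a word on the convention: what follows is electronic energy at B3LYP-D3(BJ)/def2-SVP in the gas phase wherever nothing else is named, with each barrier counted from the minimum at the reactant end of the path.

Take the shifts one at a time, each counted from the level of the geometry. For the closest relative, the calculation gives this result: in electronic energy in the gas phase, the change from B3LYP-D3(BJ)/def2-SVP to B3LYP/def2-SVP//B3LYP-D3(BJ)/def2-SVP moves the barrier, counted from the minimum at the reactant end of the path, by 0.2 kcal/mol, which counts as about the same. Going on to the next level, in electronic energy in the gas phase, the change from B3LYP-D3(BJ)/def2-SVP to M06-2X/def2-TZVP//B3LYP-D3(BJ)/def2-SVP moves the barrier, counted from the minimum at the reactant end of the path, by 0.9 kcal/mol, which counts as about the same. For the third level, in electronic energy in the gas phase, the change from B3LYP-D3(BJ)/def2-SVP to ωB97M-V/def2-TZVP//B3LYP-D3(BJ)/def2-SVP lowers the barrier, counted from the minimum at the reactant end of the path, by 3.9 kcal/mol.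

With the shifts in hand, you can place the barriers themselves beside them, in the same order of levels. According to the calculations, the barrier in electronic energy above the minimum at the reactant end of the path in the gas phase, always with the saddle point and the minima on both sides as optimised at B3LYP-D3(BJ)/def2-SVP, comes to 34.2 kcal/mol at B3LYP-D3(BJ)/def2-SVP, 34.4 kcal/mol at B3LYP/def2-SVP, 33.3 kcal/mol at M06-2X/def2-TZVP and 30.3 kcal/mol at ωB97M-V/def2-TZVP.

The reaction energies can be asked about in the same way: where does the closed ring stand against the open chain? At the level of the geometry the calculation gives a 17.7 kcal/mol reaction energy in electronic energy between the minima at the two ends of the path at B3LYP-D3(BJ)/def2-SVP in the gas phase. With the dispersion term left out it gives a 17.7 kcal/mol reaction energy in electronic energy between the minima at the two ends of the path at B3LYP/def2-SVP//B3LYP-D3(BJ)/def2-SVP in the gas phase. The next level yields a 13.1 kcal/mol reaction energy in electronic energy between the minima at the two ends of the path at M06-2X/def2-TZVP//B3LYP-D3(BJ)/def2-SVP in the gas phase. The third yields a 9.3 kcal/mol reaction energy in electronic energy between the minima at the two ends of the path at ωB97M-V/def2-TZVP//B3LYP-D3(BJ)/def2-SVP in the gas phase.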